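In `Fc1ccccc1[C:8]#[N+:3][O-:1]` the carbon C8 is joined to a benzene ring that bears a fluorine atom next to the point of attachment. C8 is triply bonded to N3, which holds a formal positive charge, and N3 is bonded to O1, which holds a formal negative charge. In `C[C:5]1=[CH:4]C1` the double bond C5-C4 lies inside a ring of three carbon atoms; C5 carries a methyl group and C4 a hydrogen atom. The product `C[C@:5]12C[C@H:4]1[O:1][N:3]=[C:8]2c1ccccc1F` shows what has to happen. The bond C8-C5 forms and the bond O1-C4 forms, so the methyl-bearing carbon ends up beside the aryl-bearing carbon and the oxygen on the ring carbon with the hydrogen. C8-N3 drops to a double bond, and C5-C4 drops to a single bond that is shared by the old carbon ring and the new heterocycle. At the saddle point the reacting atoms C8, N3, O1, C4 and C5 form a ring of five atoms. All structures along this step, the saddle point and the minima on both sides, were optimised at B3LYP-D3(BJ)/def2-SVP, and every other level is a single point on those structures. How high is the barrier at the level of the geometries, and what do the other levels give for the same step? A convention comes before the numbers: unless something else is named, an energy here is an electronic energy at B3LYP-D3(BJ)/def2-SVP in the gas phase, and a barrier is counted from the separated molecules. For the barriers, on the geometries optimised at B3LYP-D3(BJ)/def2-SVP, the saddle point's and those of the minima on both sides, the barrier in electronic energy above the separated molecules in the gas phase comes to 8.0 kcal/mol at B3LYP-D3(BJ)/def2-SVP, 11.5 kcal/mol at M06-2X/6-31G(d) and 8.4 kcal/mol at PBE0-D3(BJ)/def2-SVP.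

The other quantity to ask about is the energy of the product against the two reactants. The geometry's own level yields a reaction energy of -66.2 kcal/mol in electronic energy between the separate, relaxed molecules of the two sides at B3LYP-D3(BJ)/def2-SVP in the gas phase. The single points with the next level lead to a reaction energy of -75.5 kcal/mol in electronic energy between the separate, relaxed molecules of the two sides at M06-2X/6-31G(d)//B3LYP-D3(BJ)/def2-SVP in the gas phase. The remaining level has a reaction energy of -72.9 kcal/mol in electronic energy between the separate, relaxed molecules of the two sides at PBE0-D3(BJ)/def2-SVP//B3LYP-D3(BJ)/def2-SVP in the gas phase.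

What is left is the shift of the barrier against the geometry's own level, in the same order of levels. In electronic energy in the gas phase, the change from B3LYP-D3(BJ)/def2-SVP to M06-2X/6-31G(d)//B3LYP-D3(BJ)/def2-SVP raises the barrier, counted from the separated molecules, by 3.5 kcal/mol. In electronic energy in the gas phase, the change from B3LYP-D3(BJ)/def2-SVP to PBE0-D3(BJ)/def2-SVP//B3LYP-D3(BJ)/def2-SVP moves the barrier, counted from the separated molecules, by 0.4 kcal/mol, which counts as about the same.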